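In `C[CH:7](N)[NH:2][CH:9](C)[CH:8](C)O>>C/[C:7](N)=[NH+:2]\[CH-:9]C.C[CH2:8]O`, the groups at the reacting atoms can be read off the left-hand side: C7 bears a methyl group, an amino group and H7, and it is joined to N2. Sorted by what happens to the bonds, this step stands with steps that start from one molecule, from two public data sets, recomputed at one level, in which likewise a carbon-hydrogen bond forms, a carbon-carbon bond breaks, a carbon-hydrogen bond breaks and a carbon-nitrogen single bond becomes a double bond. In the steps of one class the same bonds change and the same ones share an atom; the members have at most 10 non-hydrogen atoms.

The reactant, `C[CH:7](N)[NH:2][CH:9](C)[CH:8](C)O`, is an open-chain amino alcohol whose backbone runs from C7 through N2 and C9 to C8. N2 is a secondary amine nitrogen, bonded to C7 and C9 and bearing one hydrogen of its own. C9 carries a methyl group and one hydrogen. Its neighbour C8 carries a methyl group, a hydroxyl group and one hydrogen. C8-C9 breaks, and this divides the backbone into two molecules. H7 changes partners within the same step: C7-H7 breaks and C8-H7 forms. One product is ethanol, `C[CH2:8]O`, in which C8 bears the former H7 where C9 stood. The other product is `C[CH-:9]/[NH+:2]=[C:7](\C)N`, with the C7 and N2 end of the backbone and C9 still attached to N2. In it, C7-N2 rises to a double bond and C7 bears no hydrogen. N2 carries a formal positive charge and C9 a formal negative charge, and this product is neutral overall.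

In this class one molecule passes through the saddle point; its barriers here are measured from the minimum at the reactant end of the path, at B3LYP-D3(BJ)/def2-SVP, on that level's own geometries and harmonic frequencies, the gas ideal at 1 atm, 298.15 K. Zero-point energy, thermal enthalpy and entropy all change on the way up; the first two changes, and minus the temperature times the third, make the electronic barrier a free energy of activation. The electronic barrier of this step, 76.6 kcal/mol, becomes 69.4 kcal/mol in free energy: the correction amounts to -7.2 kcal/mol. Taken alone the entropy term amounts to -1.7 kcal/mol; with one molecule, translation is kept and rotation nearly so, and what changes is vibration. 69 steps of the class are counted: their median correction is -6.3 kcal/mol, and four of five run from -7.3 kcal/mol to -4.1 kcal/mol; this step's correction lies inside that range. A margin of 2.2 kcal/mol around the electronic barrier less 6.3 kcal/mol took in at least four in five of these steps: keep it for a further step. Checked on this step itself: 70.3 kcal/mol from the rule, 69.4 kcal/mol from the calculation, a distance of 0.9 kcal/mol, inside the margin. On the same geometries the more reliable ωB97M-V/def2-TZVP gives this step an electronic barrier of 88.8 kcal/mol.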